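`C/[N+:6]([CH2-:9])=[CH:4]/C.c1cncc([C:5]#[CH:3])c1`

Two bonds have to be made, C4-C5 and C9-C3, and I write the step down as drawn: `C/[N+:6]([CH2-:9])=[CH:4]/C.c1cncc([C:5]#[CH:3])c1>>C[N:6]1[CH2:9][CH:3]=[C:5](c2cccnc2)[C@@H:4]1C`. As drawn, from left to right, this step is a 1,3-dipolar cycloaddition of an azomethine ylide to an alkyne.

I take the partners one at a time. In `C/[N+:6]([CH2-:9])=[CH:4]/C`, N6 carries the plus charge and a methyl group. C9 is the methylene end, with the minus charge. C4 carries a methyl group and is double-bonded to N6. In `c1cncc([C:5]#[CH:3])c1`, C3 is the terminal alkyne carbon, with its hydrogen, and C5 carries the pyridine ring.

Now I connect them. C9 goes to C3, and C4 goes to C5. The new ring in `C[N:6]1[CH2:9][CH:3]=[C:5](c2cccnc2)[C@@H:4]1C` has five atoms: N6, C9, C3, C5 and C4. C4-N6 drops to a single bond. C5-C3 stands triple on the left of the arrow and double on the right. N6 ends up neutral, bonded to its methyl group, C9 and C4. C5 ends up bonded to C3, C4 and the pyridine ring. C3 keeps its hydrogen. C4 keeps its methyl group and its hydrogen, and it is a stereocentre in the drawing.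

That settles the atoms. Energies come next, and I fix the terms: unless the sentence names something else, read every energy as electronic energy at B3LYP-D3(BJ)/def2-SVP in the gas phase and every barrier as measured from the complex of the two partners. Charges are IAO charges and bond orders are Wiberg bond orders in the IAO basis.

Where does the transition state lie? 21% of the stretch of the path in which the bonds change lies before the transition state. I look at C4-C5 and C9-C3. Once 21% of the stretch of the path in which the bonds change lies behind, the electronic energy at B3LYP-D3(BJ)/def2-SVP in the gas phase has come to 3.3 kcal/mol above the complex of the two partners; C4-C5 measures 2.69 Å (bond order 0.14), C9-C3 measures 2.36 Å (0.27).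

How high is the barrier? The calculation finds a barrier of 3.3 kcal/mol at B3LYP-D3(BJ)/def2-SVP in the gas phase, in electronic energy, above the complex of the two partners. Beside it stands a barrier of 5.7 kcal/mol at ωB97M-V/def2-TZVP//B3LYP-D3(BJ)/def2-SVP in the gas phase, in electronic energy, above the complex of the two partners.

How far have the bond changes come at the transition state? Judged by how far the bond changes have come at the transition state, 18% on average (under 40% early, over 60% late), the transition state is early; the per cent of the stretch says where it lies on the way, which is another measure.

Do C9-C3 and C4-C5 change together, or one after the other? Along the path C9-C3 changes before C4-C5. I pin that down bond by bond: C9-C3 is half changed at 39% of the stretch of the path in which the bonds change, and C4-C5 is half changed at 61% of that stretch. The path runs in two stages through a single transition state, with no minimum between them.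

I go on to the far part of the stretch and check C4-C5 and C9-C3 once more. Once 97% of the stretch of the path in which the bonds change lies behind, the electronic energy at B3LYP-D3(BJ)/def2-SVP in the gas phase has come to 57.6 kcal/mol below the complex of the two partners; C4-C5 measures 1.63 Å (bond order 0.90), C9-C3 measures 1.54 Å (0.99).

The path goes on beyond the point at 97% of that stretch: the energy there is still 18.6 kcal/mol above the minimum at the product end of the path. For this step the calculation gives a reaction energy of -76.2 kcal/mol at B3LYP-D3(BJ)/def2-SVP in the gas phase, in electronic energy, between the minima at the two ends of the path.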